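`CC(C)(c1cccc(Cl)c1)[C:5]#[CH:7].C[S:2][OH:9]>>CC(C)(c1cccc(Cl)c1)[C:5](=[CH2:7])[S@@:2](C)=[O:9]`

`CC(C)(CC#N)[C:5]#[CH:7].C[S:2][OH:9]>>CC(C)(CC#N)[C:5](=[CH2:7])[S@:2](C)=[O:9]`

One class holds both reactions shown: taken from left to right as drawn, either one is a syn addition of a sulfenic acid to an alkyne over five centres, giving the vinyl sulfoxide.

In the 3-chlorophenyl member and the cyanomethyl member alike, the left-hand side holds the same sulfenic acid, in which S2 bears a methyl group and O9, and O9 bears H9. Beside it stands a terminal alkyne: a triple bond joins C5 to C7, C7 carries one hydrogen, and C5 is bonded to a quaternary carbon with two methyl groups. The right-hand side of each member is one molecule, a vinyl sulfoxide. Two bonds are present there that the left-hand side lacks. C7-H9 is a new bond, which makes C7 a methylene end. C5-S2 is a new bond, which places the sulfur on the inner carbon of the former alkyne. O9-H9 is lost. C5-C7 is drawn triple on the left-hand side and double on the right-hand side, and the sulfur-oxygen bond is drawn single on the left-hand side and double on the right-hand side. The one group that is changed is the remaining substituent of the quaternary carbon: a 3-chlorophenyl group, attached through a ring carbon, in the 3-chlorophenyl member, and a cyanomethyl group, attached through its methylene carbon, in the cyanomethyl member. This group lies further off from the atoms whose bonds change: the quaternary carbon stands between it and C5 on both sides.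

A reaction energy is, for both members, the difference between the separate, relaxed molecules of the two sides, left-hand side subtracted from right-hand side; the four numbers rest on the structures optimised at B3LYP-D3(BJ)/def2-SVP, on which the harmonic frequencies are computed at the same level; which member has the lower, that is the more negative, reaction energy is said only for differences above 1.0 kcal/mol; the reaction energies compared come from the single level B3LYP-D3(BJ)/def2-SVP, for the gas phase; in the free energies the temperature is 298.15 K and each molecule is an ideal gas at 1 atm; where two molecules become one, the free motion of two is traded for vibration in one, and the entropy so lost puts the reaction energy in free energy above the electronic one. In electronic energy the 3-chlorophenyl member shows a reaction energy of -27.6 kcal/mol, the cyanomethyl member one of -24.4 kcal/mol; the difference comes to 3.2 kcal/mol, and the lower value belongs to the 3-chlorophenyl member. The 3-chlorophenyl member's reaction energy in free energy amounts to -10.7 kcal/mol, the cyanomethyl member's to -8.6 kcal/mol; the two differ by 2.1 kcal/mol, with the 3-chlorophenyl member the lower. Subtracting the 3-chlorophenyl member's reaction energy from the cyanomethyl member's gives the energy of a formal exchange: the cyanomethyl member's reaction forwards, the 3-chlorophenyl member's backwards. The 3-chlorophenyl member's reaction energy shifts by +16.9 kcal/mol between electronic energy and free energy; the cyanomethyl member's shifts by +15.8 kcal/mol; with its sign, the difference is +3.2 kcal/mol before and +2.1 kcal/mol after the change, 1.1 kcal/mol apart. From 200 reactions of this class 279 pairs were formed and counted: a pair's difference changes by a median of 0.4 kcal/mol, against 14.5 kcal/mol for a reaction energy alone, both as sizes; in eight pairs out of ten the change is 0.7 kcal/mol or less; for the 191 pairs that can be ranked in electronic energy, the ranking in free energy is the same in 178, reversed in none and too close to call in 13; this pair was itself counted for the class. On a further pair from this class, no correction is applied: the difference in electronic energy is taken over in free energy, and eight times out of ten that misses by 0.7 kcal/mol or less; the lower member stays the lower in 178 of 191 pairs that can be ranked; single reaction energies are shifted at least twice as much, 14.5 kcal/mol against 0.4 kcal/mol in the median; whether the harmonic treatment is right in itself, these counts do not say. This pair's own difference changes by 1.1 kcal/mol between the two settings, outside the rule's 0.7 kcal/mol; in electronic energy as in free energy, the lower reaction energy belongs to the 3-chlorophenyl member.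

How often such an estimate holds was counted on some computed cases of the class; for further cases it may hold less often.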